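The question is which bonds change between the labelled atoms in `CCOC(=O)[C:6]1=[CH:8][C:5](=O)[C:9](=[O:1])[O:3]1>>CCOC(=O)[C:6]([CH:8]=[C:5]=O)=[O:3].[C-:9]#[O+:1]`, and what barrier the step carries. The ethyl ester group sits on C6, which is bonded to O3 and doubly bonded to C8, and C8 carries one hydrogen. C5 is a ketone carbon bonded to C8 and to C9, and C9 carries O1 as its carbonyl oxygen and is bonded to O3. The reactant is a five-membered ring with two adjacent carbonyl groups. As drawn, from left to right, this step is a loss of carbon monoxide from a furan-2,3-dione to an alpha-oxoketene. Two bonds break, O3-C9 and C9-C5. C9 and O1 make up carbon monoxide, `[C-:9]#[O+:1]`, in which C9-O1 is drawn as a triple bond, with a negative formal charge on C9 and a positive one on O1. In `CCOC(=O)[C:6](=[O:3])[CH:8]=[C:5]=O`, O3-C6 rises to a double bond, which makes C6 a ketone carbon bearing the ester group. C8-C6 drops to a single bond. C5-C8 rises to a double bond, and C5, doubly bonded to C8 and to its oxygen, is the ketene carbon. No structure was relaxed in a solvent model: each such model acts on the gas-phase geometries as they are; the zero of every barrier is the reactant at its lowest located minimum; the barriers told here are electronic energies, all at B3LYP-D3(BJ)/def2-SVP. This step's barrier is 25.0 kcal/mol in the gas phase and 27.5 kcal/mol in a conductor-like polarizable continuum model of acetonitrile; the shift with the change of medium is +2.5 kcal/mol. In the class as counted, 368 steps, the median shift of the barrier is +3.1 kcal/mol; eight of ten lie between +1.8 kcal/mol and +3.7 kcal/mol; this step, itself counted, lies within that span. As for a further step of this class, the barrier in the gas phase plus 3.1 kcal/mol serves as the estimate of the one in the conductor-like model of acetonitrile; the margin on that is 1.3 kcal/mol (so far does the span reach from its median); the margin takes up the spread of the shift: how near a continuum model comes to a real solvent is another matter. Taking this step as the case, 25.0 kcal/mol plus 3.1 kcal/mol is 28.1 kcal/mol; the barrier computed in the conductor-like model of acetonitrile is 27.5 kcal/mol, so that 0.6 kcal/mol lies between the two, inside the margin; the barrier in the gas phase, left as it is, lies 2.5 kcal/mol from the value computed in the conductor-like model of acetonitrile.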